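`C[B:3](C)[C@H:2]1[CH:7]=[CH:9][CH:4]=[C:1]1c1ccccc1F>>C[B:3](C)[C@@H:7]1[CH:2]=[C:1](c2ccccc2F)[CH:4]=[CH:9]1`

`C[B:3](C)[C@H:2]1[CH:7]=[CH:9][CH:4]=[C:1]1Br>>C[B:3](C)[C@@H:7]1[CH:2]=[C:1](Br)[CH:4]=[CH:9]1`

As drawn, from left to right, either reaction is a [1,5]-sigmatropic shift of a boryl group around a cyclopentadiene ring.

Both the 2-fluorophenyl member and the bromo member start from the same core: a five-membered carbon ring with two double bonds, carrying a dimethylboryl group. The boron holds two methyl groups and one ring carbon. In each reactant that ring carbon is C2, which also holds a hydrogen and lies outside both double bonds. Going round the ring from C2, one meets C7, C9, C4 and C1, with the double bonds at C7-C9 and C4-C1.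

In both reactions the boron changes carbons, from C2 to its ring neighbour C7: B3-C7 forms and B3-C2 breaks. The ring bonds change in the same step. C2-C1 rises to a double bond, and so does C9-C4, while C7-C9 drops to a single bond, and so does C4-C1.

One group differs, the one on C1. In the 2-fluorophenyl member it is a benzene ring with a fluorine on the carbon next to the point of attachment; in the bromo member it is a single bromine atom. C1 forms no bond to boron at any point. It is bonded directly to C2, the carbon that gives up the boron, and it stands two bonds from C7, the carbon that takes the boron on.

Each product is an isomer of its reactant, a cyclopentadiene with the dimethylboryl group on C7 and the varied group still on C1.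

The two barriers have the same kind of zero: the reactant at its lowest located minimum; the kind of energy and the level stay the same throughout: electronic energy, at B3LYP-D3(BJ)/def2-SVP; both media use one set of geometries, optimised in the gas phase; gaps of 1.0 kcal/mol or less are left uncalled.

For the 2-fluorophenyl member the barrier in the gas phase is 6.0 kcal/mol, for the bromo member it is 4.7 kcal/mol: the two lie 1.3 kcal/mol apart, and the bromo member has the lower barrier.

In a conductor-like polarizable continuum model of toluene one finds a barrier of 5.9 kcal/mol for the 2-fluorophenyl member and of 4.8 kcal/mol for the bromo member; the bromo member's is the lower by 1.1 kcal/mol.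

Set against the gas phase, the conductor-like model of toluene moves the 2-fluorophenyl member's barrier by -0.1 kcal/mol and the bromo member's by +0.1 kcal/mol; with its sign, as the bromo member's barrier less the 2-fluorophenyl member's, the gap reads -1.3 kcal/mol and then -1.1 kcal/mol: a move of 0.2 kcal/mol.

For the 71 pairs counted in this class, which 53 reactions make up, by size, the median move is 0.1 kcal/mol for a barrier and 0.1 kcal/mol for a gap, and eight gaps of ten move by 0.4 kcal/mol or less; counted over the 45 pairs whose gap is called in the gas phase: the same order in the conductor-like model of toluene in 42, the other order in none, too close to call in 3; the count takes in this pair too.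

Where a further pair of the class comes in, the gap in the gas phase carries over to the conductor-like model of toluene as it is, within 0.4 kcal/mol in eight cases of ten; a barrier by itself moves by 0.1 kcal/mol in the median, no further than a gap (0.1 kcal/mol); none of these numbers says how accurate the continuum model is.

Here the gap moves by 0.2 kcal/mol, which is within the allowance of 0.4 kcal/mol; the bromo member has the lower barrier in the gas phase and in the conductor-like model of toluene alike: the order holds.

How often such an estimate holds was counted on some computed cases of the class; for further cases it may hold less often.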